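The six-membered ring of `C[c:2]1[n:1][n:8][cH:11][n:5][n:10]1` holds four nitrogen atoms and two carbon atoms. C2 bears a methyl group and has N1 and N10 as ring neighbours, while C11 bears a hydrogen and has N8 and N5 as ring neighbours. The alkyne `[CH:7]#[C:3]Br` carries bromine on C3 and a hydrogen on C7. The reaction as drawn is `C[c:2]1[n:1][n:8][cH:11][n:5][n:10]1.Br[C:3]#[CH:7]>>C[C@:2]12[N:1]=[N:8][C@H:11]([N:5]=[N:10]1)[CH:7]=[C:3]2Br`. As drawn, from left to right, this step is a Diels-Alder reaction of an azine with an alkyne. Two bonds form, C2-C3 and C11-C7, and each joins a ring carbon to an alkyne carbon. C2-C3 links the carbon with the methyl group to the carbon with the bromine, and C11-C7 links the two carbons that bear hydrogen. In the drawn product `C[C@:2]12[N:10]=[N:5][C@H:11]([CH:7]=[C:3]1Br)[N:8]=[N:1]2`, N1-N8 and N10-N5 are double bonds, and so is C3-C7, with the bromine still on C3.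

From the structures one would expect the ring to react through its empty orbital with the filled orbital of the alkyne. The forecaster thought that pairing only moderately matched, and it reasoned that the barrier would rest on that match. The forecaster reasoned that the methyl group would make C2 slightly less electrophilic, and it thought that C11 would carry the larger coefficient in the accepting orbital. It reasoned that the bromine would place the larger donating coefficient on C7. The forecaster concluded that C11-C7 should change before C2-C3. It expected one stage, with a single transition state and no intermediate. The forecaster reasoned that the unactivated alkyne would need fairly developed forming bonds at the transition state; it judged that transition state central.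

Unless the sentence names something else, read every energy as electronic energy at B3LYP-D3(BJ)/def2-SVP in the gas phase and every barrier as measured from the complex of the two partners. Bond orders are Wiberg bond orders in the IAO basis.

Where does the transition state lie? The transition state is reached at 37% of the stretch of the path in which the bonds change. As for its character, the blind forecast that the transition state would be central does not hold: at the transition state the two forming bonds stand, on average, at 28% of their change in bond order; under 40% counts as early and over 60% as late, so it is early; the per cent of the stretch measures something else, the place on the way.

How high is the pass? The calculation gives a barrier that comes to 24.2 kcal/mol in electronic energy above the complex of the two partners at ωB97M-V/def2-TZVP//B3LYP-D3(BJ)/def2-SVP in the gas phase. For the path itself, the value is a barrier that comes to 21.2 kcal/mol in electronic energy above the complex of the two partners at B3LYP-D3(BJ)/def2-SVP in the gas phase. The blind forecast of 19.0 kcal/mol for the barrier in electronic energy above the complex of the two partners at B3LYP-D3(BJ)/def2-SVP in the gas phase was 2.2 kcal/mol too low.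

The bonds to look at now are C2-C3 and C11-C7: at 50% of the stretch of the path in which the bonds change, the electronic energy at B3LYP-D3(BJ)/def2-SVP in the gas phase is 18.2 kcal/mol above the complex of the two partners, with C2-C3 at 2.25 Å (bond order 0.39), C11-C7 at 1.95 Å (0.55). Do the two forming bonds change together or one after the other? The blind forecast that C11-C7 would change before C2-C3 along the path has the numbers leaning in its favour: they put C11-C7 ahead, though not by enough on every measure for a firm call. On the overall course, the forecast that the path would run in one stage holds: along the path the bonds change in one stage.

The same two bonds, C2-C3 and C11-C7, are read once more at the next point: at 98% of the stretch of the path in which the bonds change, the electronic energy at B3LYP-D3(BJ)/def2-SVP in the gas phase is 32.9 kcal/mol below the complex of the two partners, with C2-C3 at 1.62 Å (bond order 0.95), C11-C7 at 1.53 Å (0.99). The point at 98% of that stretch is not the path's end: its energy stands 6.7 kcal/mol above the minimum at the product end of the path. The step has a reaction energy of -39.6 kcal/mol in electronic energy between the minima at the two ends of the path at B3LYP-D3(BJ)/def2-SVP in the gas phase.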